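In the step `c1cc([C:2]#[CH:8])co1.C[BH:4]C>>C[B:4](C)[C:2](c1ccoc1)=[CH2:8]`, which bonds are new on the product side, which are gone, and what reaction energy does the calculation give? On the left, the alkyne `[CH:8]#[C:2]c1ccoc1` has its triple bond between C2 and C8: C2 bears a furan ring, attached through a ring carbon that is not next to the ring oxygen, and C8 is the terminal carbon, bearing one hydrogen. Its partner, the borane `C[BH:4]C`, has B4 bearing two methyl groups and the hydrogen H4. As drawn, from left to right, this step is a hydroboration of an alkyne by a free monomeric borane, boron and hydrogen adding to one side over four centres. On the right stands one molecule, the alkene `[CH2:8]=[C:2]([B:4](C)C)c1ccoc1`. Two bonds are new. C2-B4 forms between boron and the internal alkyne carbon, the one bearing the ring. C8-H4 forms at the terminal carbon, which gives C8 the hydrogen that B4 held. One bond is gone: B4-H4 breaks. C2-C8 is drawn triple on the left and double on the right. On the product side, C8 is a methylene end with two hydrogens, and C2 bears boron and the furan ring on one and the same carbon. B4 now bears three carbons, and C2 is the third of them. The class is one in which two molecules become one; each reaction energy is the difference between the separate, relaxed molecules of the two sides: what the product side has, less what the reactant side has; everything here is at B3LYP-D3(BJ)/def2-SVP in the gas phase, the geometries and harmonic frequencies too; each species counts as an ideal gas at 1 atm, 298.15 K. For this step the calculation gives a reaction energy of -51.3 kcal/mol in electronic energy and of -35.8 kcal/mol in free energy: its correction is +15.5 kcal/mol. The entropy term alone comes to +11.7 kcal/mol: the product is one molecule where two moved and turned freely, and that motion is now vibration; the remaining +3.8 kcal/mol of the correction comes from zero-point energy and thermal enthalpy. Over all 22,021 computed steps in which two molecules become one, whatever their class, none larger than 28 non-hydrogen atoms, the median of the corrections is +18.1 kcal/mol and four in five fall between +16.1 kcal/mol and +19.7 kcal/mol; without a class to go by, the estimate is the electronic reaction energy plus 18.1 kcal/mol, give or take 2.0 kcal/mol. That margin comes from the classes counted, most of them cycloadditions, and does not hold for every class: many steps that join two molecules add only about 15 kcal/mol. In this one class 104 steps are counted: median correction +15.4 kcal/mol, four fifths of them between +13.8 kcal/mol and +16.6 kcal/mol; this step lies inside that range. The finer rule puts the reaction energy in free energy of a further step of the class at its electronic reaction energy plus 15.4 kcal/mol, margin 1.6 kcal/mol, that range's farthest reach from its median; the margins told here describe the correction's spread, not the reaction energy's accuracy. On this step the coarser rule gives -33.2 kcal/mol against -35.8 kcal/mol computed: 2.6 kcal/mol apart, outside the coarser rule's margin of 2.0 kcal/mol. The class's rule yields -51.3 kcal/mol plus 15.4 kcal/mol, that is -35.9 kcal/mol, and leaves 0.1 kcal/mol to the computed -35.8 kcal/mol: inside the class's margin of 1.6 kcal/mol; here the class's rule comes nearer.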